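`CC/[CH:4]=[CH:8]\[CH2:2][B:6](C)C`

In the reactant, boron B6 carries two methyl groups and sits on the methylene carbon C2, which is joined to the alkene carbon C8; the other alkene carbon, C4, bears an ethyl group. The reaction as drawn is `CC/[CH:4]=[CH:8]\[CH2:2][B:6](C)C>>CC[C@@H:4]([CH:8]=[CH2:2])[B:6](C)C`. On this drawing B6-C4 forms and B6-C2 breaks, while C2-C8 rises to a double bond and C8-C4 drops to a single bond. C4 thus comes to carry the boron, the ethyl group and a vinyl group. The step drawn here, read from left to right, is a 1,3-borotropic shift of an allylboron compound.

The forecaster reasoned that the empty p orbital on boron should permit a suprafacial shift through a compact four-center arrangement. It pictured boron bridging C2 and C4 at once. The forecaster reasoned that nothing would have to ionize and that no radical would form, and it thought the barrier should be low on those grounds. It argued that the absence of a heteroatom donor on boron should keep the bridging strong and the barrier low. The forecaster expected the vacant orbital to draw electron density from the allyl pi system as boron approached C4. It reasoned that B6-C4 should therefore develop ahead of the loss of B6-C2. The forecaster judged that the symmetric four-center arrangement should keep the transition state central. It expected a smooth path through a single transition state with no intermediate.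

In what follows, energies are given in electronic energy at B3LYP-D3(BJ)/def2-SVP in the gas phase, unless something else is named, and a barrier is counted from the minimum at the reactant end of the path. For the bonds, charges are IAO charges and bond orders are Wiberg bond orders in the IAO basis.

The atoms to watch along the path are B6, C4 and C2. 1% into the stretch of the path in which the bonds change, the electronic energy at B3LYP-D3(BJ)/def2-SVP in the gas phase stands at 4.3 kcal/mol above the minimum at the reactant end of the path; B6-C4 is 2.73 Å long (bond order 0.12), B6-C2 is 1.59 Å long (0.94).

Where does the transition state lie? The transition state lies at 56% of the stretch of the path in which the bonds change. The blind forecast that the transition state would be central holds: the two forming and breaking bonds have made 52% of their change in bond order at the transition state, on average: by that measure (under 40% early, over 60% late) it is central; where it lies on the way, in per cent of the stretch, is another measure. At the transition state, B6-C2 is less advanced than B6-C4.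

Do B6-C4 and B6-C2 change together or one after the other? B6-C4 is half changed at 49% of the stretch of the path in which the bonds change, and B6-C2 is half changed at 60% of that stretch. The blind forecast that B6-C4 would change before B6-C2 along the path has the numbers leaning in its favor: they put B6-C4 ahead, though not by enough on every measure for a firm call. Regarding the course of the path as a whole, the forecast that the path would run in one stage holds: along the path the bonds change in one stage.

How high is the transition state? Its height comes out as a 14.3 kcal/mol barrier in electronic energy above the minimum at the reactant end of the path at ωB97M-V/def2-TZVP//B3LYP-D3(BJ)/def2-SVP in the gas phase. The path itself carries a 16.9 kcal/mol barrier in electronic energy above the minimum at the reactant end of the path at B3LYP-D3(BJ)/def2-SVP in the gas phase. The blind forecast of 13.0 kcal/mol for the barrier in electronic energy above the minimum at the reactant end of the path at B3LYP-D3(BJ)/def2-SVP in the gas phase was 3.9 kcal/mol too low.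

On the far side of the transition state, B6-C4 and B6-C2 remain the contacts to read. 76% into the stretch of the path in which the bonds change, the electronic energy at B3LYP-D3(BJ)/def2-SVP in the gas phase stands at 13.6 kcal/mol above the minimum at the reactant end of the path; B6-C4 is 1.65 Å long (bond order 0.81), B6-C2 is 2.20 Å long (0.31). The point at 76% of that stretch is not the path's end: its energy stands 10.6 kcal/mol above the minimum at the product end of the path. The step has a 3.0 kcal/mol reaction energy in electronic energy between the minima at the two ends of the path at B3LYP-D3(BJ)/def2-SVP in the gas phase.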